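What can be read off the drawing before any energy is known? The diene `Cl[C:2]1=[CH:3][CH:7]=[CH:5]C1` is a five-membered ring with a chlorine atom on C2, one of its two reacting ends, while the other end, C5, bears only hydrogen. Its partner `O=C1C=CC(=O)[C:8](F)=[CH:4]1` is a six-membered ring in which C4 and C8 each sit next to a carbonyl group, and C8 carries a fluorine atom. C2-C4 forms and C5-C8 forms, while C3-C7 rises to a double bond and C2-C3, C5-C7 and C4-C8 drop to single bonds. The whole change is `Cl[C:2]1=[CH:3][CH:7]=[CH:5]C1.O=C1C=CC(=O)[CH:4]=[C:8]1F>>O=C1C=CC(=O)[C@H:4]2[C@@:2]3(Cl)C[C@H:5]([CH:7]=[CH:3]3)[C@@:8]12F`, and the reacting atoms form a ring of six atoms at an exo saddle point.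

How high should the climb be? The forecaster reasoned that two carbonyl groups beside the reacting double bond would make the quinone a willing partner. It reasoned that a diene locked in its ring would pay nothing to reach the reacting shape. Both halogens were expected to add something to the barrier and to take something from the energy released. The forecaster thought that trading two pi bonds for two sigma bonds would leave the product clearly below the reactants.

Which number is meant by the barrier has to be fixed before one is quoted: what follows is electronic energy at ωB97M-V/def2-TZVP on geometries from B3LYP-D3(BJ)/def2-SVP in the gas phase wherever nothing else is named, with each barrier counted from the separated molecules. With that convention the saddle point has a barrier of 14.3 kcal/mol in electronic energy above the separated molecules at ωB97M-V/def2-TZVP//B3LYP-D3(BJ)/def2-SVP in the gas phase. On the height, the blind forecast of 14.0 kcal/mol for the barrier in electronic energy above the separated molecules at ωB97M-V/def2-TZVP//B3LYP-D3(BJ)/def2-SVP in the gas phase was 0.3 kcal/mol too low, which counts as a hit. The blind forecast of -22.0 kcal/mol for the reaction energy in electronic energy between the separate, relaxed molecules of the two sides at ωB97M-V/def2-TZVP//B3LYP-D3(BJ)/def2-SVP in the gas phase was 4.0 kcal/mol too high.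

What does the kind of energy do to the same saddle point? As a start, going from electronic energy to electronic energy with zero-point energy at B3LYP-D3(BJ)/def2-SVP in the gas phase raises the barrier, counted from the separated molecules, by 1.4 kcal/mol. The enthalpy of activation is the difference in enthalpy between the saddle point and the reactants, that is, electronic energy plus zero-point and thermal terms. For this step, going from electronic energy to enthalpy at B3LYP-D3(BJ)/def2-SVP in the gas phase moves the barrier, counted from the separated molecules, by 0.8 kcal/mol, which counts as about the same. The next kind brings a barrier of 29.7 kcal/mol in free energy (harmonic, 1 atm) above the separated molecules at ωB97M-V/def2-TZVP//B3LYP-D3(BJ)/def2-SVP in the gas phase. Treating the low modes differently yields a barrier of 30.1 kcal/mol in free energy (low modes after Grimme, 1 atm) above the separated molecules at ωB97M-V/def2-TZVP//B3LYP-D3(BJ)/def2-SVP in the gas phase. Changing the standard state leaves a barrier of 27.8 kcal/mol in free energy (harmonic, 1 M) above the separated molecules at ωB97M-V/def2-TZVP//B3LYP-D3(BJ)/def2-SVP in the gas phase.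

And what of the level, with the geometries kept as they are? Side by side, the barrier in electronic energy above the separated molecules in the gas phase, always with the saddle point and the minima on both sides as optimised at B3LYP-D3(BJ)/def2-SVP, comes to 8.3 kcal/mol at B3LYP-D3(BJ)/def2-SVP, 21.1 kcal/mol at B3LYP/6-31G(d), 12.7 kcal/mol at ωB97X-D/def2-SVP and 14.3 kcal/mol at ωB97M-V/def2-TZVP.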